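In `COC(=O)CC1(C)C[C:9](=[O+:6][O-:5])C1>>COC(=O)CC1(C)C[C:9]2(C1)[O:6][O:5]2`, the reacting carbon C9 is a member of a four-membered carbocycle, and its two neighbours in that ring are methylene groups. The step drawn here, read from left to right, is a closure of a carbonyl oxide to a dioxirane. Beyond these two ring neighbours, C9 bears only the oxygen O6 and no hydrogen. The remaining ring carbon carries a methyl group and a methylene group that ends in a methyl ester. In the reactant, C9 is double-bonded to O6, which bears a formal positive charge, and O6 is singly bonded to the terminal oxygen O5, which bears a formal negative charge. In the step, one new bond forms: C9-O5 closes between the carbon and the terminal oxygen. C9-O6 drops to a single bond. The product `COC(=O)CC1(C)C[C:9]2(C1)[O:6][O:5]2` holds a new three-membered ring of C9, O6 and O5, with both formal charges gone; C9 bears two oxygens and is the one atom shared by this ring and the four-membered ring. In this class one molecule passes through the saddle point; level, geometries and harmonic frequencies: B3LYP-D3(BJ)/def2-SVP, gas phase; both barriers count from the reactant at its lowest located minimum. No vibration is ever at rest; what all of them keep at absolute zero is the zero-point energy, and its change enters the barrier. For this step the calculation gives 20.9 kcal/mol in electronic energy and 19.6 kcal/mol with zero-point energy: its correction is -1.3 kcal/mol. With 32 of the class's steps counted the median correction is -0.9 kcal/mol; four in five range from -1.4 kcal/mol to -0.7 kcal/mol; the step told here lies inside that range. Expect a further step's barrier with zero-point energy to be its electronic barrier less 0.9 kcal/mol, with a margin of 0.5 kcal/mol, as in at least four of five counted steps of the class. Checked on this step itself: 20.0 kcal/mol from the rule, 19.6 kcal/mol from the calculation, a distance of 0.4 kcal/mol, inside the margin.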